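`C[C:4]1(C)[C:1](=O)[O:6][C@@H:3]1C1CC1`

What becomes of the bonds C4-C3 and O6-C1 in `C[C:4]1(C)[C:1](=O)[O:6][C@@H:3]1C1CC1>>C[C:4](C)=[C:1]=O.C1CC1[CH:3]=[O:6]`?

As drawn, from left to right, this step is a [2+2] cycloreversion of a beta-lactone to a ketene and a carbonyl compound.

C4-C3 and O6-C1 are the two bonds that break, and the drawing shows no new bond between atoms that were apart. Both lie in the four-membered ring of the reactant, which runs from C4 to C1, on to O6, on to C3 and back to C4, and they share no atom. C1 is the carbonyl carbon of the lactone, joined to O6 by a single bond and to its other oxygen by a double bond. C4 carries two methyl groups and no hydrogen. C3 carries one hydrogen and a cyclopropyl group, and it is the one stereocentre drawn in the reactant. On the product side, C4-C1 rises to a double bond, and C1 ends as the ketene carbon that bears oxygen. C3-O6 rises to a double bond as well, which makes C3 the carbonyl carbon of the aldehyde and O6 its oxygen.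

As its zero a barrier has the reactant at its lowest located minimum; the geometries are those optimised in the gas phase, and a solvent model enters by single-point energies on them; all barriers rest on electronic energies from B3LYP-D3(BJ)/def2-SVP.

In a conductor-like polarizable continuum model of acetonitrile this step's barrier is 50.9 kcal/mol; in the SMD (solvation model based on density) continuum model of acetonitrile it is 51.0 kcal/mol; that makes a shift of +0.1 kcal/mol.

Across the 167 steps counted in this class, the shift of the barrier has +0.5 kcal/mol as its median and +0.3 kcal/mol to +0.8 kcal/mol as the span of eight in ten; this step is one of the counted; it lies below that span.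

Where a further step of this class comes in, the barrier in the conductor-like model of acetonitrile plus 0.5 kcal/mol serves as the estimate of the one in the SMD model of acetonitrile, the margin being 0.3 kcal/mol, the span's greatest distance from the median; the margin tells how well the one model's barrier can stand in for the other's, nothing on either model's accuracy; more than half of the median shift is margin here (0.3 kcal/mol of 0.5 kcal/mol): the direction carries to a further step, the size much less so.

Taking this step as the case, 50.9 kcal/mol plus 0.5 kcal/mol is 51.4 kcal/mol; the calculation in the SMD model of acetonitrile gives 51.0 kcal/mol, and that leaves 0.4 kcal/mol, outside the margin; with nothing added the gap would be 0.1 kcal/mol: on this step the rule does worse than leaving the barrier as it is.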